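`[CH:5]#[N+:8][CH2-:2].C[C:3](C)=[CH:4]C(F)(F)F`

How does this step respond, in its barrier and in its transition state, when one group of the alkene is exchanged? The single change is the group on C4: a trifluoromethyl group in `CC(C)=CC(F)(F)F` and a cyclobutyl group in `CC(C)=CC1CCC1`. Everything else is identical, and both alkenes meet the same reactant, `[CH:5]#[N+:8][CH2-:2]`, which carries C5 and C2 on either side of N8. For the trifluoromethyl member the reaction is `[CH:5]#[N+:8][CH2-:2].C[C:3](C)=[CH:4]C(F)(F)F>>C[C:3]1(C)[CH2:2][N:8]=[CH:5][C@H:4]1C(F)(F)F`, and for the cyclobutyl member it is `[CH:5]#[N+:8][CH2-:2].C[C:3](C)=[CH:4]C1CCC1>>C[C:3]1(C)[CH2:2][N:8]=[CH:5][C@H:4]1C1CCC1`. In both drawings C5-C4 forms and C2-C3 forms, so a ring closes through N8, and C4-C3 drops to a single bond while C5-N8 drops from a triple to a double bond. The two methyl groups stay on C3 throughout. The varied group stands on an atom that gains a bond, C4, and next to a second such atom, C3.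

Three questions are open. How high is the barrier in each member? How far has each new bond come at the transition state, and is one of them out in front? Where does charge sit on the reacting carbons?

The setting, unless another is named: electronic energy, ωB97M-V/def2-TZVP//B3LYP-D3(BJ)/def2-SVP, the gas phase, with a barrier measured from the separated molecules. For the barrier, going from the trifluoromethyl member to the cyclobutyl member raises the barrier in electronic energy above the separated molecules at ωB97M-V/def2-TZVP//B3LYP-D3(BJ)/def2-SVP in the gas phase by 3.1 kcal/mol, from 7.8 kcal/mol to 10.9 kcal/mol.

Now each transition state, with the bonds taken one at a time. By bond order is meant the Wiberg bond order in the IAO basis, by charge the IAO charge, at B3LYP-D3(BJ)/def2-SVP. The group stands on C4, the atom that C5 attacks. The bond to ask about next is C5-C4, and then C2-C3 beside it. In the calculation, C2-C3 and C5-C4 are about equally far along at the transition state of the trifluoromethyl member. Turning to the other structure, at the transition state of the cyclobutyl member, C2-C3 and C5-C4 are about equally far along. As for the place on the path, the transition state is early in both members. Set side by side, the two members are about the same in the mean share of their change in bond order that the two forming bonds have made, the charge on C2 and the synchronicity, all at the transition state.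

What remains are the charges on the reacting carbons, beginning at the atom that bears the group. On C4 itself, the charge on C4 at the transition state of the cyclobutyl member, -0.14 e, is more positive than that at the transition state of the trifluoromethyl member, -0.23 e. On C5, the atom bonding to C4, the charge on C5 at the transition state of the cyclobutyl member, -0.12 e, is more negative than that at the transition state of the trifluoromethyl member, -0.09 e. On C3, the neighbour of C4 in the alkene, the charge on C3 at the transition state of the trifluoromethyl member, 0.02 e, is more positive than that at the transition state of the cyclobutyl member, -0.01 e.

At the end of the step, the reaction energy in electronic energy between the separate, relaxed molecules of the two sides at ωB97M-V/def2-TZVP//B3LYP-D3(BJ)/def2-SVP in the gas phase for the trifluoromethyl member, -74.9 kcal/mol, and that for the cyclobutyl member, -74.8 kcal/mol, are about the same. One comparison of barriers remains: the barrier in electronic energy above the separated molecules at B3LYP-D3(BJ)/def2-SVP in the gas phase for the cyclobutyl member, 8.1 kcal/mol, is higher than that for the trifluoromethyl member, 4.3 kcal/mol.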